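`CCC[SiH2:2][N:6](C)[C:9](C)=[O:8]`

I start with what is drawn. Si2 carries a propyl group and two hydrogens. It sits on N6. N6 also carries a methyl group and is joined to C9. C9 carries a methyl group of its own and a double bond to O8. So O8 stands two bonds away from N6, across C9, and Si2 has a route over to it.

I write the step down: `CCC[SiH2:2][N:6](C)[C:9](C)=[O:8]>>CCC[SiH2:2][O:8]/[C:9](C)=[N:6]/C`.

I read across the arrow. Si2-O8 forms. Si2-N6 breaks. C9-O8 drops to a single bond. N6-C9 rises to a double bond. Nothing leaves the molecule.

As drawn, from left to right, this step is a 1,3-shift of a silyl group from nitrogen to oxygen.

Before any number, I ask what the structures promise. From the structures one would expect silicon to bind nitrogen and oxygen at once on its way across. The forecaster reasoned that silicon would tolerate such an arrangement better than carbon. The forecaster expected the partial loss of amide conjugation to cost energy. It judged that the barrier would stay thermally accessible all the same.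

Then the balance of the whole step. The forecaster reasoned that a silicon-oxygen bond would be stronger than a silicon-nitrogen bond. It expected the imidate to be less stabilised than the amide. It concluded that the silicon-oxygen preference would win for so small a silyl group. The product should then lie below the reactant.

Now I need an energy. Here the level is ωB97M-V/def2-TZVP//B3LYP-D3(BJ)/def2-SVP in the gas phase, energies are told in electronic energy and a barrier is measured from the reactant at its lowest located minimum, save where something else is named.

I begin with the bare electronic energy, with nothing added to it. The calculation gives a barrier that comes to 12.7 kcal/mol above the reactant at its lowest located minimum, in electronic energy at ωB97M-V/def2-TZVP//B3LYP-D3(BJ)/def2-SVP in the gas phase.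

The blind forecast of 26.0 kcal/mol for the barrier in electronic energy above the reactant at its lowest located minimum at ωB97M-V/def2-TZVP//B3LYP-D3(BJ)/def2-SVP in the gas phase lies 13.3 kcal/mol over the calculated value.

I keep that saddle point and change only the kind of energy. Zero-point energy is my next stop, and there I find a barrier that comes to 12.2 kcal/mol above the reactant at its lowest located minimum, in electronic energy with zero-point energy at ωB97M-V/def2-TZVP//B3LYP-D3(BJ)/def2-SVP in the gas phase. Enthalpy brings a barrier that comes to 11.9 kcal/mol above the reactant at its lowest located minimum, in enthalpy at ωB97M-V/def2-TZVP//B3LYP-D3(BJ)/def2-SVP in the gas phase.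

The next quantity is the one that enters a rate constant: the full thermal cost of reaching the saddle point at a given temperature. With harmonic modes, the calculation arrives at a barrier that comes to 12.6 kcal/mol above the reactant at its lowest located minimum, in free energy (harmonic, 1 atm) at ωB97M-V/def2-TZVP//B3LYP-D3(BJ)/def2-SVP in the gas phase.

I move on to the low modes. Their treatment yields a barrier that comes to 12.6 kcal/mol above the reactant at its lowest located minimum, in free energy (low modes after Grimme, 1 atm) at ωB97M-V/def2-TZVP//B3LYP-D3(BJ)/def2-SVP in the gas phase.

The standard state is my final change. For harmonic modes I note a barrier that comes to 12.6 kcal/mol above the reactant at its lowest located minimum, in free energy (harmonic, 1 M) at ωB97M-V/def2-TZVP//B3LYP-D3(BJ)/def2-SVP in the gas phase. For the Grimme treatment I note a barrier that comes to 12.6 kcal/mol above the reactant at its lowest located minimum, in free energy (low modes after Grimme, 1 M) at ωB97M-V/def2-TZVP//B3LYP-D3(BJ)/def2-SVP in the gas phase.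

Where does the step lead? I go to the far end.

Here I find a 4.1 kcal/mol reaction energy between the reactant and the product, each at its lowest located minimum, in electronic energy at ωB97M-V/def2-TZVP//B3LYP-D3(BJ)/def2-SVP in the gas phase.

As for that end point, the blind forecast of -3.0 kcal/mol for the reaction energy in electronic energy between the reactant and the product, each at its lowest located minimum at ωB97M-V/def2-TZVP//B3LYP-D3(BJ)/def2-SVP in the gas phase lies 7.1 kcal/mol under the calculated value.

The path has a 3.7 kcal/mol reaction energy between the minima at the two ends of the path, in electronic energy at ωB97M-V/def2-TZVP//B3LYP-D3(BJ)/def2-SVP in the gas phase.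

The geometry level has a 5.3 kcal/mol reaction energy between the minima at the two ends of the path, in electronic energy at B3LYP-D3(BJ)/def2-SVP in the gas phase.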